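In `CC(=O)OC[CH:9]=[O+:1][BH3-:4]>>CC(=O)OC[CH2:9][O:1][BH2:4]`, the H4-C9 bond forms and the B4-H4 bond breaks. As drawn, from left to right, this step is a hydride shift from boron to carbon in the Lewis adduct of a borane and a carbonyl compound.

What else differs between the two drawings? The reactant has B4 bound to O1, a formal minus charge on B4, a formal plus charge on O1, and a double bond between C9 and O1. In the product, C9-O1 drops to a single bond and both formal charges are gone. The ester group stands on the methylene carbon next to C9 and is drawn alike on both sides.

How high is the saddle point between these two structures? What follows is electronic energy at ωB97M-V/def2-TZVP on geometries from B3LYP-D3(BJ)/def2-SVP in the gas phase wherever nothing else is named, with each barrier counted from the reactant at its lowest located minimum. The passage of H4 from B4 to C9 meets a barrier in electronic energy above the reactant at its lowest located minimum at ωB97M-V/def2-TZVP//B3LYP-D3(BJ)/def2-SVP in the gas phase that comes to 13.8 kcal/mol.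

Is that the one number to quote, or does it move with the kind of energy? With the vibrations of the nuclei at their zero point, the step has a barrier in electronic energy with zero-point energy above the reactant at its lowest located minimum at ωB97M-V/def2-TZVP//B3LYP-D3(BJ)/def2-SVP in the gas phase that comes to 12.9 kcal/mol. Enthalpy is the next kind, and here the step shows a barrier in enthalpy above the reactant at its lowest located minimum at ωB97M-V/def2-TZVP//B3LYP-D3(BJ)/def2-SVP in the gas phase that comes to 12.7 kcal/mol.

The free energy of activation is the difference in Gibbs energy between the saddle point and the reactant, the quantity that enters the rate constant of a step. For this step the calculation arrives at a barrier in free energy (harmonic, 1 atm) above the reactant at its lowest located minimum at ωB97M-V/def2-TZVP//B3LYP-D3(BJ)/def2-SVP in the gas phase that comes to 13.1 kcal/mol.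

What of the low modes and the standard state? Treating the low modes differently brings a barrier in free energy (low modes after Grimme, 1 atm) above the reactant at its lowest located minimum at ωB97M-V/def2-TZVP//B3LYP-D3(BJ)/def2-SVP in the gas phase that comes to 13.1 kcal/mol. The other standard state brings a barrier in free energy (harmonic, 1 M) above the reactant at its lowest located minimum at ωB97M-V/def2-TZVP//B3LYP-D3(BJ)/def2-SVP in the gas phase that comes to 13.1 kcal/mol, and both changes at once bring a barrier in free energy (low modes after Grimme, 1 M) above the reactant at its lowest located minimum at ωB97M-V/def2-TZVP//B3LYP-D3(BJ)/def2-SVP in the gas phase that comes to 13.1 kcal/mol.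

The same ladder exists on the functional and basis set of the geometry. There, going from electronic energy to electronic energy with zero-point energy at B3LYP-D3(BJ)/def2-SVP in the gas phase moves the barrier, counted from the reactant at its lowest located minimum, by 0.9 kcal/mol, which counts as about the same. On the next rung, going from electronic energy to enthalpy at B3LYP-D3(BJ)/def2-SVP in the gas phase lowers the barrier, counted from the reactant at its lowest located minimum, by 1.1 kcal/mol. On the rung of free energy, going from electronic energy to free energy (harmonic, 1 atm) at B3LYP-D3(BJ)/def2-SVP in the gas phase moves the barrier, counted from the reactant at its lowest located minimum, by 0.7 kcal/mol, which counts as about the same.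

Now the method itself: which barrier comes out when only functional and basis set are exchanged and the nuclei stay where they were? Keeping the structures of the saddle point and of the minima on both sides as B3LYP-D3(BJ)/def2-SVP gave them, the barrier in electronic energy above the reactant at its lowest located minimum in the gas phase is 15.3 kcal/mol at B3LYP-D3(BJ)/def2-SVP, 14.2 kcal/mol at B3LYP-D3(BJ)/def2-TZVP, 12.7 kcal/mol at PBE0-D3(BJ)/def2-TZVP, 14.3 kcal/mol at ωB97X-D/def2-TZVP and 13.8 kcal/mol at ωB97M-V/def2-TZVP. For the basis set, in electronic energy in the gas phase, the change from B3LYP-D3(BJ)/def2-SVP to B3LYP-D3(BJ)/def2-TZVP//B3LYP-D3(BJ)/def2-SVP lowers the barrier, counted from the reactant at its lowest located minimum, by 1.1 kcal/mol. For a new functional as well, in electronic energy in the gas phase, the change from B3LYP-D3(BJ)/def2-SVP to PBE0-D3(BJ)/def2-TZVP//B3LYP-D3(BJ)/def2-SVP lowers the barrier, counted from the reactant at its lowest located minimum, by 2.6 kcal/mol.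

Where does the step lead? It runs on to `BOCCOC(C)=O`. The step has a reaction energy in electronic energy between the minima at the two ends of the path at ωB97M-V/def2-TZVP//B3LYP-D3(BJ)/def2-SVP in the gas phase that comes to -40.5 kcal/mol. It also has a reaction energy in electronic energy between the minima at the two ends of the path at B3LYP-D3(BJ)/def2-SVP in the gas phase that comes to -40.2 kcal/mol.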